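The question: for the step `CC(C)/[CH:8]=[N+:4]1/CCC(=O)[N-:9]1.C[N:3]=[CH2:6]>>CC(C)[C@@H:8]1[N:4]2CCC(=O)[N:9]2[N:3](C)[CH2:6]1`, what is the barrier, and how does that number depend on the way it is quoted?

Two bonds form, C8-C6 and N9-N3. C8-N4 drops to a single bond, and C6-N3 drops to a single bond. In the drawn reactants, C8 carries the isopropyl group and is doubly bonded to the positively charged N4. That nitrogen stands in a five-membered ring beside the negatively charged N9, which is bonded to the carbonyl carbon of the ring. The partner imine brings N3, which carries a methyl group, and the methylene end C6. The formal charges on N4 and N9 are gone in the drawn product, a bicycle of two five-membered rings.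

As drawn, from left to right, this step is a 1,3-dipolar cycloaddition of an azomethine imine to an imine. This way round is one of two ways in which these two partners could add; calculation alone does not settle which way such partners take in an experiment.

The transition state on this path is endo. Three things stand open. How high does this saddle point lie above the separated molecules? How far does that figure move when the level of theory changes on the same geometries? What does a continuum solvent do to it?

What follows is electronic energy at ωB97M-V/def2-TZVP on geometries from B3LYP-D3(BJ)/def2-SVP in the gas phase, with each barrier counted from the separated molecules, wherever nothing else is named. On that footing, the step carries a 24.6 kcal/mol barrier in electronic energy above the separated molecules at ωB97M-V/def2-TZVP//B3LYP-D3(BJ)/def2-SVP in the gas phase.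

Now the levels, side by side: with the saddle point and the minima on both sides kept as optimised at B3LYP-D3(BJ)/def2-SVP, the barrier in electronic energy above the separated molecules in the gas phase comes to 17.8 kcal/mol at B3LYP-D3(BJ)/def2-SVP, 17.4 kcal/mol at B3LYP-D3(BJ)/6-31G(d), 15.8 kcal/mol at PBE0-D3(BJ)/def2-SVP, 24.6 kcal/mol at ωB97X-D/def2-TZVP and 24.6 kcal/mol at ωB97M-V/def2-TZVP. Set beside the geometry's own level, the first comparison is a small matter of wording: in electronic energy in the gas phase, the change from B3LYP-D3(BJ)/def2-SVP to B3LYP-D3(BJ)/6-31G(d)//B3LYP-D3(BJ)/def2-SVP moves the barrier, counted from the separated molecules, by 0.4 kcal/mol: the two values count as about the same. A second comparison stays on the same structures: in electronic energy in the gas phase, the change from B3LYP-D3(BJ)/def2-SVP to PBE0-D3(BJ)/def2-SVP//B3LYP-D3(BJ)/def2-SVP lowers the barrier, counted from the separated molecules, by 2.0 kcal/mol. For the third, in electronic energy in the gas phase, the change from B3LYP-D3(BJ)/def2-SVP to ωB97X-D/def2-TZVP//B3LYP-D3(BJ)/def2-SVP raises the barrier, counted from the separated molecules, by 6.8 kcal/mol.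

The third question comes last. At B3LYP-D3(BJ)/def2-SVP, in electronic energy, a conductor-like polarizable continuum model of acetonitrile in place of the gas phase raises the barrier, counted from the separated molecules, by 2.7 kcal/mol; at B3LYP-D3(BJ)/def2-SVP, in electronic energy, the SMD (solvation model based on density) continuum model of acetonitrile in place of the gas phase raises the barrier, counted from the separated molecules, by 1.6 kcal/mol. The second solvent gets the same treatment. At B3LYP-D3(BJ)/def2-SVP, in electronic energy, a conductor-like polarizable continuum model of toluene in place of the gas phase raises the barrier, counted from the separated molecules, by 1.5 kcal/mol; at B3LYP-D3(BJ)/def2-SVP, in electronic energy, the SMD (solvation model based on density) continuum model of toluene in place of the gas phase raises the barrier, counted from the separated molecules, by 1.4 kcal/mol.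

What remains is where the step leads. The calculation gives a reaction energy that comes to -2.0 kcal/mol in electronic energy between the minima at the two ends of the path at B3LYP-D3(BJ)/def2-SVP in the gas phase. The step closes with a reaction energy that comes to -5.1 kcal/mol in electronic energy between the minima at the two ends of the path at ωB97M-V/def2-TZVP//B3LYP-D3(BJ)/def2-SVP in the gas phase.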